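`C[N+:4](=[CH2:2])[N-:6]C(=O)C(F)(F)F.C[Se][CH:1]=[CH2:7]`

The forecaster thought first of the trifluoroacetyl group on N6 when it saw `C[N+:4](=[CH2:2])[N-:6]C(=O)C(F)(F)F.C[Se][CH:1]=[CH2:7]>>C[Se][C@H:1]1[N:6](C(=O)C(F)(F)F)[N:4](C)[CH2:2][CH2:7]1`. The step drawn here, read from left to right, is a 1,3-dipolar cycloaddition of an azomethine imine to an alkene. Partner A is `[CH2:2]=[N+:4](C)[N-:6]C(=O)C(F)(F)F`, which bears C2, N4 and N6, and partner B is `[CH2:7]=[CH:1][Se]C`, which bears C1 and C7. In the drawing N4 carries a methyl group and a double bond to C2, N6 carries the trifluoroacetyl group and a negative formal charge, and C1 bears the methylseleno group. The bonds C2-C7 and N6-C1 form in the same step, while C2-N4 and C7-C1 each drop to a single bond. The product as drawn holds a five-membered ring.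

The forecaster reasoned that the trifluoroacetyl group would pull charge out of partner A and lower its empty orbital. The selenium lone pair should push density onto C7 and should stabilize positive character at C1. The forecaster expected C7 to reach for C2, the site where the empty orbital of the dipole should be largest. N6 was mistakenly thought to be the less nucleophilic end (in an azomethine imine the terminal nitrogen is the more nucleophilic one), and it was expected to trail in bonding to C1. The forecaster concluded that C2-C7 would be considerably shorter than N6-C1 at the saddle point. Positive charge stabilized at C1 should allow N6-C1 to stay long. A strong donor on the alkene paired with a strong acceptor on the dipole should bring the barrier below that of an unactivated cycloaddition. The forecaster assumed that the new bonds would be only partly made and that the dipole would keep much of its planarity. It inferred an early transition state from these two points.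

The calculation locates an exo transition state, and the optimised structure has C2-C7 at 2.08 Å at the transition state. The forecast of 2.15 Å for C2-C7 proved 0.07 Å too long, which counts as a hit. For the other forming bond the same structure has N6-C1 at 2.52 Å. The forecast of 2.50 Å for N6-C1 proved 0.02 Å too short, which counts as a hit. These lengths can be set beside C2-C7 at 1.53 Å at the product end of the path and N6-C1 at 1.46 Å.

For the extent of bonding, the bond orders are of Wiberg's kind, in the IAO basis, at B3LYP-D3(BJ)/def2-SVP. The two new bonds show a bond order of 0.44 for C2-C7 at the transition state and a bond order of 0.17 for N6-C1. The two bonds drawn double in the reactants show a bond order of 1.37 for C2-N4 and a bond order of 1.51 for C7-C1. C2-C7 stands at 44% of its change in bond order, and N6-C1 stands at 17% of its change in bond order. On average the two forming bonds stand at 30% of their change in bond order. The blind forecast that the transition state would be early holds: this is an early transition state. C2-C7 is further along than N6-C1 at the transition state, with a synchronicity of 0.56 at the transition state. The path has a single stage.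

For the energies, unless something else is named, barriers are counted from the separated molecules and given in electronic energy, in the gas phase, at ωB97M-V/def2-TZVP//B3LYP-D3(BJ)/def2-SVP. What do the frontier orbitals look like? Partner B offers the HOMO of partner B at -5.7 eV at B3LYP-D3(BJ)/def2-SVP, and partner A offers the LUMO of partner A at -2.4 eV at B3LYP-D3(BJ)/def2-SVP. The gap from the HOMO of partner B to the LUMO of partner A at B3LYP-D3(BJ)/def2-SVP, 3.3 eV, is smaller than the gap from the HOMO of partner A to the LUMO of partner B at B3LYP-D3(BJ)/def2-SVP, 6.9 eV.

What does it cost to bring the partners into their transition-state shapes? The electronic distortion energy of partner A at B3LYP-D3(BJ)/def2-SVP in the gas phase, 16.3 kcal/mol, is larger than that of partner B, 5.9 kcal/mol. Set against that distortion stands an electronic interaction energy of -18.6 kcal/mol between the two distorted partners at the transition state at B3LYP-D3(BJ)/def2-SVP in the gas phase. The 16.3 kcal/mol of electronic energy to distort partner A, the 5.9 kcal/mol of electronic energy to distort partner B and the electronic interaction energy of -18.6 kcal/mol between them add up to the barrier of 3.6 kcal/mol in electronic energy above the separated molecules at B3LYP-D3(BJ)/def2-SVP in the gas phase.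

How does the step stand overall? Its two sides are separated by a reaction energy that comes to -47.0 kcal/mol in electronic energy between the separate, relaxed molecules of the two sides at ωB97M-V/def2-TZVP//B3LYP-D3(BJ)/def2-SVP in the gas phase. The climb comes out as a barrier of 11.3 kcal/mol in electronic energy above the separated molecules at ωB97M-V/def2-TZVP//B3LYP-D3(BJ)/def2-SVP in the gas phase. The blind forecast of 11.0 kcal/mol for the barrier in electronic energy above the separated molecules at ωB97M-V/def2-TZVP//B3LYP-D3(BJ)/def2-SVP in the gas phase proved 0.3 kcal/mol too low, which counts as a hit.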